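What happens to the bonds in `C[C:4]#[N+:3][N-:9][C:1](F)=[CH2:2]>>C[C:4]1=[N:3][N:9]=[C:1](F)[CH2:2]1`, and how far does its barrier depend on the way it is computed?

Begin with the groups as drawn. C4 carries a methyl group and, apart from that, only its link to N3. C1 carries a fluorine atom and is bonded to N9 and C2. C2 is a methylene end with two hydrogens and no other substituent. N3 and N9 carry no substituent at all: N3 bears the positive formal charge and N9 the negative one. The step drawn here, read from left to right, is a 1,5-electrocyclisation of an N-vinyl nitrile imine.

The reactant `[CH2:2]=[C:1](F)[N-:9][N+:3]#[C:4]C` is one open chain: C4, N3, N9, C1 and C2 are linked in that sequence, with a triple bond between C4 and N3 and a double bond between C1 and C2. N9 joins the nitrile imine part to the vinyl part, and the fluorine stands on the vinyl carbon bonded to N9. C4 and C2 are the two ends of the chain, and these ends are the atoms that meet. C4-C2 forms, and that new bond closes the five-membered ring of `C[C:4]1=[N:3][N:9]=[C:1](F)[CH2:2]1`, made of C4, N3, N9, C1 and C2. C1-C2 drops to a single bond, N9-C1 rises to a double bond, and C4-N3 goes from a triple bond to a double bond. The methyl group stays on C4, the fluorine stays on C1, C2 keeps its two hydrogens, and the product carries no formal charge.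

The geometries come from B3LYP-D3(BJ)/def2-SVP; the barriers, electronic energies in the gas phase, count from the reactant at its lowest located minimum. From B3LYP/def2-SVP to B3LYP-D3(BJ)/def2-SVP this step's barrier goes from 20.8 kcal/mol to 19.1 kcal/mol: by -1.7 kcal/mol. Of its class 100 steps are computed alike: for them that move has a median of -1.5 kcal/mol, and eight of ten lie between -2.0 kcal/mol and -0.7 kcal/mol: this step lies inside that span. Add the class's median to a barrier at B3LYP/def2-SVP: in eight of ten or more of these steps the sum lay within 0.8 kcal/mol of the barrier at B3LYP-D3(BJ)/def2-SVP; on a next step of the class allow for as much. On this step itself 20.8 kcal/mol with the median added gives 19.3 kcal/mol, 0.2 kcal/mol from the 19.1 kcal/mol at B3LYP-D3(BJ)/def2-SVP: within that allowance; without the median added the miss is 1.7 kcal/mol; this step is one of the 100 steps counted.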